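In `C[C:10](=[O:5])[C:8](C(F)(F)F)=[C:2]=[O:4].C[C:6]#[CH:3]>>C[c:10]1[o:5][c:6](C)[cH:3][c:2](=[O:4])[c:8]1C(F)(F)F` two bonds have to be made: O5-C6 and C2-C3.

The step drawn here, read from left to right, is a [4+2] cycloaddition of an alpha-oxoketene with an alkyne to a 4H-pyran-4-one.

What does the ketene bring to these bonds? In `C[C:10](=[O:5])[C:8](=[C:2]=[O:4])C(F)(F)F`, C8 has three neighbours: C10, C2 and the carbon of a trifluoromethyl group. C10 is a ketone carbon, with a methyl group and a double bond to O5. C2 is the ketene carbon, double-bonded to both C8 and O4. The four atoms O5, C10, C8 and C2 make an unbroken chain, and the two ends of that chain, O5 and C2, are the atoms that take up the new bonds.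

What does the alkyne bring? In `[CH:3]#[C:6]C`, C6 and C3 share the triple bond. C6 carries a methyl group, and C3 carries a hydrogen.

Which end meets which? O5, the ketone oxygen, bonds to C6, the alkyne carbon with the methyl group. C2 bonds to C3, the alkyne carbon with the hydrogen.

What happens to the bonds already present? Nothing breaks outright. O5-C10 drops to a single bond, and C8-C2 drops to a single bond. C10-C8 rises to a double bond. C6-C3, a triple bond in the alkyne, is a double bond as drawn in the ring. C2-O4 is drawn as a double bond on both sides.

What is new in `C[c:6]1[cH:3][c:2](=[O:4])[c:8](C(F)(F)F)[c:10](C)[o:5]1`? A six-membered ring of O5, C6, C3, C2, C8 and C10, closed by the two new bonds. O5 now bears C6 and C10 as ring neighbours, and C2 bears O4 as a ring ketone.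

Both barriers count from the separated molecules, at B3LYP-D3(BJ)/def2-SVP in the gas phase, with geometries and harmonic frequencies of that level; in this class two molecules meet at the saddle point. Added here is the change in zero-point energy, the energy that a molecule's vibrations keep even at absolute zero. The barrier goes from 12.0 kcal/mol in electronic energy to 12.9 kcal/mol with zero-point energy: by +0.9 kcal/mol. In the 239 reactions counted for this class the median correction is +1.0 kcal/mol, four in five from +0.7 kcal/mol to +1.3 kcal/mol. For a further reaction of the class: its electronic barrier plus 1.0 kcal/mol, margin 0.3 kcal/mol: enough in at least four of five counted reactions. This reaction's own sum, 13.0 kcal/mol, misses the computed 12.9 kcal/mol by 0.1 kcal/mol: inside the margin. This step's electronic barrier is better taken from ωB97M-V/def2-TZVP, which on the same geometries gives 19.1 kcal/mol.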